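The forecaster in this case could see the structures, the bonds that change, the level, the medium and what was asked. It could see no energy, no length and no geometry from the calculation. The step as drawn is `C(C)(c1cc(N2CCN(CC2)c2cnccn2)c(cc1)NC(c1cccnc1[C:9](C)=[CH2:6])=O)C.[CH2:7][N:8](C)C>>n1c(N2CCN(CC2)c2cc(C(C)C)ccc2NC(=O)c2cccnc2[C:9]([CH2:6][CH2:7][N:8](C)C)C)cncc1`. The drawing shows an addition of a carbon radical to the methylene carbon of a vinyl arene.

The drawing can be read as follows. C6 is the methylene carbon of the isopropenyl group, and C9 joins that group to the pyridine ring and bears a methyl group. The ring carbon holding C9 lies between the ring nitrogen and the carbon that holds the amide group. The amide nitrogen bears an aryl ring with an isopropyl group and a piperazine ring capped by a pyrazine. In the other reactant, C7 is the radical carbon and is bonded to N8. One bond forms, C6-C7, and C6-C9 turns into a single bond. In the product the radical sits on C9.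

The forecaster reasoned that the nitrogen lone pair next to C7 would make the radical strongly nucleophilic. It judged that the pyridine ring and the amide group would make the alkene a reasonably good acceptor. It expected polar charge transfer to help and the step to be clearly exothermic. The forecaster concluded that these points would give an early transition state and ease the intrinsic barrier. The forecaster argued that the neighbouring amide group would twist the alkene out of the ring plane. It expected the ring to rotate toward planarity at the transition state, at some cost in energy. The forecaster reasoned that tightening the contact between the two partners should add to the free energy. An early transition state should also have a long forming bond, with the nucleophilic radical and the activated alkene.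

Gas-phase free energy (298 K and 1 atm, Grimme's treatment of low modes) is meant, measured from the complex of both partners. OrbMol v2 (a neural network potential) produced the energies and geometries.

For the addition itself, the calculation returns a barrier of 5.5 kcal/mol. The blind forecast of 7.0 kcal/mol for the barrier turned out 1.5 kcal/mol too high. Next comes a reaction energy of -19.9 kcal/mol from start to end of the path. A single arrangement and conformer of the partners was followed, and a lower one may exist.

The geometries can now be set side by side. The alkene bond appears as C6-C9 at 1.33 Å at the reactant end of the path, C6-C9 at 1.36 Å at the transition state and C6-C9 at 1.49 Å at the product end. The bond to nitrogen in the radical partner appears as N8-C7 at 1.37 Å at the reactant end, N8-C7 at 1.36 Å in the transition structure and N8-C7 at 1.45 Å at the product end of the path. The remaining distance appears as C6-C7 at 1.55 Å at the product end and C6-C7 at 2.40 Å in the transition state. The forecast of 2.31 Å for C6-C7 ended up 0.09 Å too short. The potential mimics ωB97M-V in def2-TZVPD.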